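When `C#[N+][CH2-]` meets `C#CCOCC`, which way round does the three-atom unit add to the triple bond?

Take the three-atom partner atom by atom. In `[CH:4]#[N+:7][CH2-:3]`, the carbon C4 carries one hydrogen and is tied by a triple bond to the positively charged nitrogen N7. N7 in turn carries the methylene carbon C3, which bears the formal negative charge. C3 and C4 are the two ends of this unit, and each of them needs a new partner. The other molecule, `CCOC[C:1]#[CH:2]`, offers the two carbons of its triple bond. C2 carries a hydrogen, and C1 carries the side chain, a methylene group joined to an ethoxy group. Each end of the unit has to bond to one carbon of the alkyne, and there are two ways of pairing them.

Path 2 is drawn as `[CH:4]#[N+:7][CH2-:3].CCOC[C:1]#[CH:2]>>CCOC[C:1]1=[CH:2][CH2:3][N:7]=[CH:4]1`. Here C4-C1 forms and C3-C2 forms. In the product, C3 stands between C2 and N7, and C4 stands between N7 and C1. The product also shows C4-N7 as a double bond.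

Path 1 is drawn as `[CH:4]#[N+:7][CH2-:3].CCOC[C:1]#[CH:2]>>CCOC[C:1]1=[CH:2][CH:4]=[N:7][CH2:3]1`. Here C4-C2 forms and C3-C1 forms. In this product, C3 stands between N7 and C1, and C4 stands between C2 and N7.

Both products are rings of five atoms, four carbons and one nitrogen, and in both the triple bond C1-C2 drops to a double bond, as does C4-N7. The side chain stays on C1 in each ring. Going from C1 to N7, the ring of path 2 passes through C4, and the ring of path 1 passes through C3.

That leaves two plain questions. How high is the barrier on each path? And can the calculation separate the two?

Start with path 2. In the optimised structure of its transition state, the reacting atoms form a ring of five atoms. How long are the two new bonds there? C3-C2 at the transition state of path 2, 2.54 Å, is longer than C4-C1, 2.40 Å. A second measure is how much of its bond order each new bond has gained. For this measure, the bond orders are of Wiberg's kind, in the IAO basis, at B3LYP-D3(BJ)/def2-SVP. How far have the two bonds come? C4-C1 has made 19% of its change in bond order at the transition state of path 2, and C3-C2 has made 19% of its change in bond order.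

Now the other pairing, from the same two molecules. How long are C4-C2 and C3-C1 at the transition state of path 1? C4-C2 at the transition state of path 1, 2.41 Å, is shorter than C3-C1, 2.51 Å. And how far have these two come? C4-C2 has made 20% of its change in bond order at the transition state of path 1, and C3-C1 has made 19% of its change in bond order.

Energies come next. Read every energy as electronic energy at ωB97M-V/def2-TZVP on geometries from B3LYP-D3(BJ)/def2-SVP in the gas phase unless the sentence names something else, and every barrier as measured from the separated molecules. Path by path, the barrier in electronic energy above the separated molecules at ωB97M-V/def2-TZVP//B3LYP-D3(BJ)/def2-SVP in the gas phase on path 1, 8.9 kcal/mol, and that on path 2, 9.0 kcal/mol, are about the same. Set side by side, the barrier in electronic energy above the separated molecules at ωB97M-V/def2-TZVP//B3LYP-D3(BJ)/def2-SVP in the gas phase of path 2 and that of path 1 lie 0.1 kcal/mol apart, which counts as about the same. As for which way round the unit adds, path 1 and path 2 lie too close to name a winner.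

What about the transition states themselves: does one new bond run ahead of its partner on either path? At the transition state of path 2, C3-C2 and C4-C1 are about equally far along, and C4-C2 and C3-C1 are about equally far along at the transition state of path 1. And where do they stand between the starting molecules and the rings? The transition state is early in both paths.

The two rings are isomers of each other, and the next thing to ask is how the two reactions compare from end to end. The reaction energy in electronic energy between the separate, relaxed molecules of the two sides at ωB97M-V/def2-TZVP//B3LYP-D3(BJ)/def2-SVP in the gas phase on path 1, -96.7 kcal/mol, and that on path 2, -96.3 kcal/mol, are about the same.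

One last look at the two barriers: how do they read with the method that produced the geometries? The barrier in electronic energy above the separated molecules at B3LYP-D3(BJ)/def2-SVP in the gas phase on path 1, 6.4 kcal/mol, and that on path 2, 6.0 kcal/mol, are about the same.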